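The step on the page is `N#Cc1cccc(/[CH:7]=[CH:2]\[CH2:5][O:1][C:9]#[N:4])c1>>N#Cc1cccc([C@H:7]([N:4]=[C:9]=[O:1])[CH:2]=[CH2:5])c1`. N4-C7 forms. O1-C5 breaks.

On the left, O1 sits on the methylene carbon C5 and carries C9, which is triple-bonded to N4. C5 is joined to C2, and C2 is double-bonded to C7, the carbon that bears the benzene ring with its cyano group. On the right, N4 is bonded to C7, and the chain ends in a vinyl group, with C2 double-bonded to C5. Also, as drawn, C2-C7 drops to a single bond, C5-C2 rises to a double bond, C9-O1 rises to a double bond, and N4-C9 goes from a triple bond to a double bond. The benzene ring and its cyano group are drawn alike on both sides.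

The step drawn here, read from left to right, is a [3,3]-sigmatropic rearrangement of an allylic cyanate or thiocyanate to an isocyanate or isothiocyanate.

At the saddle point the reacting atoms form a ring of six atoms: N4, C9, O1, C5, C2 and C7. That saddle point and the minima on both sides were optimised at B3LYP-D3(BJ)/def2-SVP. The levels M06-2X/6-31G(d) and PBE0-D3(BJ)/def2-TZVP are single points on those geometries.

A chemist planning around this step has two questions. How high is the barrier, and how far does that number differ from level to level?

For what comes next, read every energy as electronic energy at B3LYP-D3(BJ)/def2-SVP in the gas phase unless the sentence names something else, and every barrier as measured from the reactant at its lowest located minimum. The calculation puts the step at a 14.9 kcal/mol barrier in electronic energy above the reactant at its lowest located minimum at B3LYP-D3(BJ)/def2-SVP in the gas phase. The next single point brings a 23.4 kcal/mol barrier in electronic energy above the reactant at its lowest located minimum at M06-2X/6-31G(d)//B3LYP-D3(BJ)/def2-SVP in the gas phase. The remaining one brings a 16.6 kcal/mol barrier in electronic energy above the reactant at its lowest located minimum at PBE0-D3(BJ)/def2-TZVP//B3LYP-D3(BJ)/def2-SVP in the gas phase.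

Now the product end of the step, with the isocyanate group on C7. The optimisation level assigns it a -27.8 kcal/mol reaction energy in electronic energy between the reactant and the product, each at its lowest located minimum at B3LYP-D3(BJ)/def2-SVP in the gas phase. Beside that stands a -22.3 kcal/mol reaction energy in electronic energy between the reactant and the product, each at its lowest located minimum at M06-2X/6-31G(d)//B3LYP-D3(BJ)/def2-SVP in the gas phase. The last entry for this step is a -27.7 kcal/mol reaction energy in electronic energy between the reactant and the product, each at its lowest located minimum at PBE0-D3(BJ)/def2-TZVP//B3LYP-D3(BJ)/def2-SVP in the gas phase.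

Back to the barrier, and to the size of each change against the level of the geometry. For the first single point, going from B3LYP-D3(BJ)/def2-SVP to M06-2X/6-31G(d)//B3LYP-D3(BJ)/def2-SVP, in electronic energy in the gas phase, raises the barrier, counted from the reactant at its lowest located minimum, by 8.5 kcal/mol. For the second, going from B3LYP-D3(BJ)/def2-SVP to PBE0-D3(BJ)/def2-TZVP//B3LYP-D3(BJ)/def2-SVP, in electronic energy in the gas phase, raises the barrier, counted from the reactant at its lowest located minimum, by 1.7 kcal/mol.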